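`N[C:2]1=[C:6](N)C[N:4](N)[C:8](=O)N1`

Amino groups sit on C2 and C6, the two carbons of the ring double bond, and a third amino group sits on the ring nitrogen N4 in the step `N[C:2]1=[C:6](N)C[N:4](N)[C:8](=O)N1>>N[C@@:2]1([C@@:6]2(N)C[N:4]2N)N[C:8]1=O`. The steps classed with this one are steps that start from one molecule, taken from two public data sets and computed anew; they share one pattern of bonds with it: a carbon-carbon bond forms, a carbon-nitrogen bond forms, a carbon-nitrogen bond breaks and a carbon-carbon double bond becomes a single bond. The class takes in which changing bonds share an atom and leaves out all else in a structure; in size the members go up to 10 non-hydrogen atoms. Beside C2 stands a ring nitrogen that bears hydrogen, beside C6 a ring methylene carbon, and N4 is bonded to the carbonyl carbon C8, which lies between the two ring nitrogens. The reactant is a six-membered cyclic urea; with the amino group on N4, the urea is also a semicarbazide. In the step, C8-C2 forms, N4-C6 forms, N4-C8 breaks and C2-C6 drops to a single bond. At the saddle point C2, C6, N4 and C8 form a ring of four atoms. The product holds two three-membered rings in place of the six-membered one, linked through C2-C6. One is an aziridinone made of C2, the ring nitrogen that bears hydrogen and C8, with its carbonyl group at C8. The other is an aziridine made of C6, the methylene carbon and N4, with an amino group as the substituent on N4. C2 now bears an amino group, the aziridinone nitrogen, C8 and C6, while C6 bears an amino group, N4, the methylene carbon and C2. Each of these two saturated carbons is a stereocentre in the product as drawn. On geometries from B3LYP-D3(BJ)/def2-SVP throughout: electronic energies in the gas phase, with barriers from the minimum at the reactant end of the path. This step's barrier reads 98.1 kcal/mol at B3LYP/def2-SVP and 96.8 kcal/mol at B3LYP-D3(BJ)/def2-SVP, a move by -1.3 kcal/mol. Eight of ten of the 182 steps of its class computed alike show a move between -1.8 kcal/mol and +0.2 kcal/mol, with a median of -0.7 kcal/mol: this step lies inside that span. The class moves by -0.7 kcal/mol in the median, by less than its allowance; on a single step the median may help or not; for a next step of this class computed alike, add the class's median to its barrier at B3LYP/def2-SVP and allow 1.1 kcal/mol either way for the barrier at B3LYP-D3(BJ)/def2-SVP: it held in eight of ten or more of these steps. If nothing is added, this step's barrier at B3LYP/def2-SVP is 1.3 kcal/mol off the one at B3LYP-D3(BJ)/def2-SVP; once the median is added the distance is 0.6 kcal/mol (the sum: 97.4 kcal/mol): within the allowance. This step is one of the 182 steps counted.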